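Two bonds have to be made in `O=C1CC[N+:9](=[CH2:5])[N-:6]1.COC[CH:7]=[CH2:3]>>COC[C@H:7]1[CH2:5][N:9]2CCC(=O)[N:6]2[CH2:3]1`: C5-C7 and N6-C3. Nothing is broken outright in the drawing: C5-N9 drops to a single bond, and C7-C3 drops to a single bond. The reacting unit of `[CH2:5]=[N+:9]1CCC(=O)[N-:6]1` runs through three atoms: C5 is a methylene carbon doubly bonded to the positively charged N9, and N9 is bonded to the negatively charged N6, a ring atom attached to the carbonyl carbon. In `[CH2:3]=[CH:7]COC`, C3 is the terminal methylene carbon of the alkene and C7 carries the methoxymethyl group. The product `COC[C@H]1CN2CCC(=O)N2C1` holds two five-membered rings that share a nitrogen-nitrogen bond. The step drawn here, read from left to right, is a 1,3-dipolar cycloaddition of an azomethine imine to an alkene.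

The calculation locates a saddle point of exo shape for this step. That saddle point and the minima on both sides were optimised at B3LYP-D3(BJ)/def2-SVP, and each further level named below is a single point on those structures. How high is the barrier, how much energy separates the two sides, and how far do these numbers differ from level to level? The level is B3LYP-D3(BJ)/def2-SVP in the gas phase, the energies are given in electronic energy and a barrier is counted from the separated molecules, unless something else is named. The calculation gives a barrier of 4.2 kcal/mol at B3LYP-D3(BJ)/def2-SVP in the gas phase, in electronic energy, above the separated molecules. Across the whole step stands a reaction energy of -44.6 kcal/mol at B3LYP-D3(BJ)/def2-SVP in the gas phase, in electronic energy, between the separate, relaxed molecules of the two sides.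

What do other basis sets give for this step? One alternative brings a barrier of 3.4 kcal/mol at B3LYP-D3(BJ)/6-31G(d)//B3LYP-D3(BJ)/def2-SVP in the gas phase, in electronic energy, above the separated molecules. Beside it stands a reaction energy of -44.0 kcal/mol at B3LYP-D3(BJ)/6-31G(d)//B3LYP-D3(BJ)/def2-SVP in the gas phase, in electronic energy, between the separate, relaxed molecules of the two sides. Going from B3LYP-D3(BJ)/def2-SVP to B3LYP-D3(BJ)/6-31G(d)//B3LYP-D3(BJ)/def2-SVP, in electronic energy in the gas phase, moves the barrier, counted from the separated molecules, by 0.8 kcal/mol: the two values count as about the same. A further basis set yields a barrier of 8.7 kcal/mol at B3LYP-D3(BJ)/def2-TZVP//B3LYP-D3(BJ)/def2-SVP in the gas phase, in electronic energy, above the separated molecules. The same single point supplies a reaction energy of -36.0 kcal/mol at B3LYP-D3(BJ)/def2-TZVP//B3LYP-D3(BJ)/def2-SVP in the gas phase, in electronic energy, between the separate, relaxed molecules of the two sides. Going from B3LYP-D3(BJ)/def2-SVP to B3LYP-D3(BJ)/def2-TZVP//B3LYP-D3(BJ)/def2-SVP, in electronic energy in the gas phase, raises the barrier, counted from the separated molecules, by 4.5 kcal/mol.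

What happens when the functional is exchanged and the basis set of the optimisation is retained? This case comes out with a barrier of 2.7 kcal/mol at PBE0-D3(BJ)/def2-SVP//B3LYP-D3(BJ)/def2-SVP in the gas phase, in electronic energy, above the separated molecules. For the two sides of the step there is a reaction energy of -53.9 kcal/mol at PBE0-D3(BJ)/def2-SVP//B3LYP-D3(BJ)/def2-SVP in the gas phase, in electronic energy, between the separate, relaxed molecules of the two sides. Going from B3LYP-D3(BJ)/def2-SVP to PBE0-D3(BJ)/def2-SVP//B3LYP-D3(BJ)/def2-SVP, in electronic energy in the gas phase, lowers the barrier, counted from the separated molecules, by 1.5 kcal/mol.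

Two remaining levels use a third functional, each with its own basis set. The first of this pair delivers a barrier of 6.7 kcal/mol at M06-2X/6-311+G(d,p)//B3LYP-D3(BJ)/def2-SVP in the gas phase, in electronic energy, above the separated molecules. Its counterpart for the whole step is a reaction energy of -46.6 kcal/mol at M06-2X/6-311+G(d,p)//B3LYP-D3(BJ)/def2-SVP in the gas phase, in electronic energy, between the separate, relaxed molecules of the two sides. Going from B3LYP-D3(BJ)/def2-SVP to M06-2X/6-311+G(d,p)//B3LYP-D3(BJ)/def2-SVP, in electronic energy in the gas phase, raises the barrier, counted from the separated molecules, by 2.5 kcal/mol. The second of the pair delivers a barrier of 9.4 kcal/mol at M06-2X/def2-TZVP//B3LYP-D3(BJ)/def2-SVP in the gas phase, in electronic energy, above the separated molecules. Next to that barrier stands a reaction energy of -43.7 kcal/mol at M06-2X/def2-TZVP//B3LYP-D3(BJ)/def2-SVP in the gas phase, in electronic energy, between the separate, relaxed molecules of the two sides. Going from B3LYP-D3(BJ)/def2-SVP to M06-2X/def2-TZVP//B3LYP-D3(BJ)/def2-SVP, in electronic energy in the gas phase, raises the barrier, counted from the separated molecules, by 5.2 kcal/mol.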